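`CC(=O)[N-:6][N+:1](C)=[CH2:7].NC(=O)[CH:2]=[CH2:8]`

C7-C8 and N6-C2 are the bonds to be made in `CC(=O)[N-:6][N+:1](C)=[CH2:7].NC(=O)[CH:2]=[CH2:8]>>CC(=O)[N:6]1[N:1](C)[CH2:7][CH2:8][C@@H:2]1C(N)=O`; C7-N1 and C8-C2, both drawn double on the left, each drop to a single bond.

The step drawn here, read from left to right, is a 1,3-dipolar cycloaddition of an azomethine imine to an alkene.

What is the azomethine imine here? N1 carries a formal positive charge, a methyl group and the double bond to C7, a methylene end. N6, bonded to N1, carries the formal negative charge and an acetyl group.

What is the alkene? It is a primary amide. C2 bears one hydrogen and the carbamoyl group, and its double bond runs to C8, a second methylene end.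

What stands on the right? One molecule, built from both partners. It holds a saturated five-membered ring with two neighbouring nitrogens. Read round, the ring runs N6, N1, C7, C8, C2 and back to N6.

What sits at the ring atoms in the product? The acetyl group stands on N6, the methyl group on N1, and the carbamoyl group on C2. Both nitrogens are free of formal charge. C7 and C8 are methylene groups of the ring. C2 bears one hydrogen and is the one stereocentre of the product, drawn in a single configuration.

All energies are electronic energies in the gas phase; one set of geometries, optimised at B3LYP-D3(BJ)/def2-SVP, serves both levels; by reaction energy is meant the difference between the separate, relaxed molecules of the two sides.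

From B3LYP-D3(BJ)/def2-SVP to ωB97M-V/def2-TZVP this step's reaction energy goes from -55.3 kcal/mol to -55.6 kcal/mol; the shift is -0.3 kcal/mol.

Over 238 counted steps of this class, the shift has a median of -1.9 kcal/mol, eight of ten from -2.9 kcal/mol to -0.7 kcal/mol; this step, one of those counted, lies over that span.

With a further step of this class in hand, take 1.9 kcal/mol off its reaction energy at B3LYP-D3(BJ)/def2-SVP to estimate the one at ωB97M-V/def2-TZVP, with a margin of 1.2 kcal/mol, that span's farthest reach from its median; it is the shift's spread that the margin measures: how near either level comes to the true value is another matter.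

This step by the rule: -55.3 kcal/mol less 1.9 kcal/mol comes to -57.2 kcal/mol; the value computed at ωB97M-V/def2-TZVP is -55.6 kcal/mol; 1.6 kcal/mol apart, outside the margin.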